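`[H]/N=[C:8](/C)[CH2:6][CH2:3][OH:2]`

The bonds to settle are C8-O2, C6-C8, C3-O2 and C3-C6, and they belong to this reaction: `[H]/N=[C:8](/C)[CH2:6][CH2:3][OH:2]>>[CH2:3]=[CH2:6].[H]/N=[C:8](/C)[OH:2]`. What changes in this step is this: a carbon-oxygen bond forms, a carbon-carbon bond breaks, a carbon-oxygen bond breaks and a carbon-carbon single bond becomes a double bond; the class of this step holds steps that start from one molecule, taken from two public data sets and computed anew, that share one pattern of such changes with it. In the steps of one class the same bonds change and the same ones share an atom; the members have at most 10 non-hydrogen atoms.

What is the starting molecule? It is one open chain. A methyl group stands on C8, and C8 carries a double bond to a nitrogen that bears one hydrogen. C8 is joined to the methylene carbon C6, C6 to the methylene carbon C3, and C3 to O2, the oxygen of a hydroxyl group.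

Which atoms take part? C8, C6, C3 and O2 are the reacting atoms, and at the saddle point they form a ring of four atoms. In the reactant, C3 and C6 lie between O2 and C8 along the chain.

What changes at these atoms? O2 passes from C3 to C8: C3-O2 breaks and C8-O2 forms. C6-C8 breaks as well, and C3-C6 rises to a double bond.

What comes out? Two molecules stand in place of one. The new double bond joins C3 and C6, each with two hydrogens, as ethene. C8 now bears O2, with its hydrogen, where it bore C6.

Electronic energies in the gas phase, barriers from the minimum at the reactant end of the path; both levels on geometries from B3LYP-D3(BJ)/def2-SVP. From B3LYP/def2-SVP to B3LYP-D3(BJ)/def2-SVP this step's barrier goes from 77.2 kcal/mol to 76.6 kcal/mol: by -0.6 kcal/mol. Over 343 steps of the class, computed alike, that change has a median of -0.1 kcal/mol; its middle eight tenths run from -0.8 kcal/mol to +0.4 kcal/mol: this step lies inside that span. A small median move, -0.1 kcal/mol: what counts on a next step of this class computed alike is the allowance, 0.7 kcal/mol around the barrier at B3LYP/def2-SVP with the median added: it held in eight of ten or more of these steps. If nothing is added, this step's barrier at B3LYP/def2-SVP is 0.6 kcal/mol off the one at B3LYP-D3(BJ)/def2-SVP; once the median is added the distance is 0.5 kcal/mol (the sum: 77.1 kcal/mol): within the allowance. This step is itself among the 343 steps counted.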